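Let us take this case as a forecaster met it. What could the forecaster see? Only the drawn structures, the list of bonds that change, and the question asked. What was hidden? Every calculated number. The reactant is `C=C(N)N(C)N(C)N`, and with labels on the reacting atoms the step reads `C=[C:2](N)[N:8](C)[N:6](C)[NH2:7]>>[H]/[N:7]=[N+:6](/C)[N-:8]C.C=[CH:2]N`. Follow the labels with me. H7 starts on the terminal nitrogen N7. N7 is bonded to N6, N6 to N8, and N8 to the vinylic carbon C2. In this step C2-H7 forms, N8-C2 breaks and N7-H7 breaks. The reacting atoms at the transition state form a ring of five atoms. Two fragments leave: `[H]/[N:7]=[N+:6](/C)[N-:8]C`, drawn with formal charges on N6 and N8, and `C=CN`, in which the carbon-carbon double bond is still in place.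

How did the forecast run from there? The forecaster reasoned that a ring of five would force a bent path on the hydrogen. It reasoned that a product drawn with separated charges would cost energy where no solvent helps. Against this, the forecaster mistakenly thought that the amino group on C2 should make this carbon ready to take up the hydrogen, though such a donor makes the far carbon of the double bond the basic one; it also thought that the methyl groups on N6 and N8 should steady the charges growing there. The forecaster judged that the new nitrogen-nitrogen double bond would pay back part of the cost. From this weighing it expected a barrier that would be neither easy nor out of reach. As for the hydrogen, the forecaster pictured it roughly midway between N7 and C2 yet nearer to N7, since it thought that the cleavage at carbon would trail the hydrogen's motion. The transition state as a whole was expected to be central.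

Now to the optimised saddle point. Where is the hydrogen? On the carbon side, the geometry has C2-H7 at 1.35 Å at the transition state. On this distance, the forecast of 1.40 Å for C2-H7 was 0.05 Å too long, which counts as a hit. Turn to the nitrogen that lets the hydrogen go: the same structure shows N7-H7 at 1.37 Å. The forecast of 1.30 Å for N7-H7 was 0.07 Å too short, which counts as a hit. The third bond of the ring is stretched as well, with N8-C2 at 1.95 Å, against N8-C2 at 1.42 Å at the reactant end of the path.

How far has each bond come? For that you need a convention: charges are IAO charges and bond orders are Wiberg bond orders in the IAO basis, at B3LYP-D3(BJ)/def2-SVP. By this count, C2-H7 stands at 53% of its change in bond order at the transition state, and N8-C2 stands at 53% of its change in bond order. For the bond to nitrogen, N7-H7 stands at 52% of its change in bond order. What moves at the saddle point? The vibration that carries the system over it has a single imaginary frequency of 1300i cm-1; in it N7-H7 makes up 50% of the stretching of the three forming and breaking bonds in the imaginary mode, and C2-H7 makes up 49% of the stretching of the three forming and breaking bonds in the imaginary mode. Regarding the look of the saddle point, the blind forecast that the transition state would be central holds: this is a central transition state.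

That leaves the height of the climb. A word on bookkeeping: energies are given in electronic energy at ωB97M-V/def2-TZVP//B3LYP-D3(BJ)/def2-SVP in the gas phase, unless something else is named, and a barrier is counted from the minimum at the reactant end of the path. Between the two ends the calculation gives a reaction energy in electronic energy between the minima at the two ends of the path at ωB97M-V/def2-TZVP//B3LYP-D3(BJ)/def2-SVP in the gas phase that comes to 16.0 kcal/mol. For the saddle point itself, the computed result is a barrier of 65.4 kcal/mol in electronic energy above the minimum at the reactant end of the path at ωB97M-V/def2-TZVP//B3LYP-D3(BJ)/def2-SVP in the gas phase. Set against that number, the blind forecast of 39.0 kcal/mol for the barrier in electronic energy above the minimum at the reactant end of the path at ωB97M-V/def2-TZVP//B3LYP-D3(BJ)/def2-SVP in the gas phase was 26.4 kcal/mol too low.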